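If I want the barrier of this step, which number do I quote?

Let us begin with the ring of atoms in which the bonds change, and here is the step that holds it: `CCOC(=O)[N-:2]/[N+:3](C)=[N:6]/C.C[C:5]#[CH:7]>>CCOC(=O)[N:2]1[N:3](C)[N:6](C)[C:5](C)=[CH:7]1`. Five atoms make up that ring at the transition state: N2, N3 and N6 from `CCOC(=O)[N-:2]/[N+:3](C)=[N:6]/C`, and C5 and C7 from `[CH:7]#[C:5]C`. N2 carries the ester group, N3 and N6 each carry a methyl group, C5 carries a methyl group and C7 a hydrogen. Two bonds form, N6-C5 and N2-C7. N6-N3 is drawn double on the left and drops to a single bond. C5-C7 is drawn triple on the left and double on the right. The step drawn here, read from left to right, is a 1,3-dipolar cycloaddition of an azimine to an alkyne.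

Two questions now stand open for this one saddle point. How high does it lie above the separated molecules? And how far does that height move when the kind of energy changes?

You asked for one number, and I will give you several, each correct for what it names. Keep one thing in view as we go: all of them belong to the same saddle point, and what changes from one to the next is the kind of energy.

First the ground rule for what comes: unless something else is named, an energy here is an electronic energy at ωB97M-V/def2-TZVP on geometries from B3LYP-D3(BJ)/def2-SVP in the gas phase, and a barrier is counted from the separated molecules. Start with the bare electronic energy, where the step has a barrier in electronic energy above the separated molecules at ωB97M-V/def2-TZVP//B3LYP-D3(BJ)/def2-SVP in the gas phase that comes to 12.7 kcal/mol.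

Now take the kinds of energy one at a time. Zero-point energy comes first, and with it the step shows a barrier in electronic energy with zero-point energy above the separated molecules at ωB97M-V/def2-TZVP//B3LYP-D3(BJ)/def2-SVP in the gas phase that comes to 14.1 kcal/mol. Enthalpy is the next kind, where the calculation places a barrier in enthalpy above the separated molecules at ωB97M-V/def2-TZVP//B3LYP-D3(BJ)/def2-SVP in the gas phase that comes to 13.3 kcal/mol. Seen as a shift, going from electronic energy to enthalpy at B3LYP-D3(BJ)/def2-SVP in the gas phase moves the barrier, counted from the separated molecules, by 0.6 kcal/mol, which counts as about the same.

Free energy comes next, and here the step has a barrier in free energy (harmonic, 1 atm) above the separated molecules at ωB97M-V/def2-TZVP//B3LYP-D3(BJ)/def2-SVP in the gas phase that comes to 26.3 kcal/mol. In terms of the shift, going from electronic energy to free energy (harmonic, 1 atm) at B3LYP-D3(BJ)/def2-SVP in the gas phase raises the barrier, counted from the separated molecules, by 13.6 kcal/mol.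

The soft vibrations get a treatment of their own. The treatment of low modes after Grimme gives each vibration an entropy between that of a harmonic oscillator and that of a free rotor, closer to the rotor the softer the vibration, while zero-point energy and enthalpy stay harmonic. With that treatment the step shows a barrier in free energy (low modes after Grimme, 1 atm) above the separated molecules at ωB97M-V/def2-TZVP//B3LYP-D3(BJ)/def2-SVP in the gas phase that comes to 26.4 kcal/mol.

Last comes the standard state. Back with harmonic vibrations, the step now has a barrier in free energy (harmonic, 1 M) above the separated molecules at ωB97M-V/def2-TZVP//B3LYP-D3(BJ)/def2-SVP in the gas phase that comes to 24.4 kcal/mol. With the low modes after Grimme at that same standard state, the step has a barrier in free energy (low modes after Grimme, 1 M) above the separated molecules at ωB97M-V/def2-TZVP//B3LYP-D3(BJ)/def2-SVP in the gas phase that comes to 24.5 kcal/mol.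

And where does the step lead?

The path ends with a reaction energy in electronic energy between the minima at the two ends of the path at ωB97M-V/def2-TZVP//B3LYP-D3(BJ)/def2-SVP in the gas phase that comes to -49.0 kcal/mol. The calculation also reaches a reaction energy in electronic energy between the minima at the two ends of the path at B3LYP-D3(BJ)/def2-SVP in the gas phase that comes to -48.7 kcal/mol.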